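Every bond present at the outset is still present at the finish, and the drawing of the end is the drawing of the start; what alters is the orientation of one ring system about a single bond. The geometries and energies stem from a neural network potential named OrbMol v2. Three molecules are taken up here, and each hangs an aromatic ring system from a ring containing several nitrogen atoms. In each the step is a turn around the bond linking two aromatic rings, through the flat form. This discussion reads the atoms flanking each axis first and turns to the energies afterwards.

`[cH:4]1c(cc2[c:6](nccc2)[c:5]1-[n:1]1[c:8](nn[c:7]1[CH3:3])SCC(Nc1ccc(cc1Cl)S(N)(=O)=O)=O)Br`, compound P, turns about N1-C5, the bond from a triazole ring to a quinoline ring system. The quinoline nitrogen is bonded to C6, and a bromine sits on the carbon bonded to C4. The sulfur on the triazole leads through a methylene and an amide to a benzene ring carrying chlorine and a sulfonamide group. Next to the axis of compound P, C7 bears a methyl group, C8 bears a sulfur substituent, C6 belongs to a fused ring and C4 bears a hydrogen. In the flat form of compound P C7 lines up with C4, and C8 with C6. At the outset the angle between the two ring planes of compound P is about 85°, at the top 3°, at the finish about 70°. On the edge where C7 of compound P faces C4, the closest contact at the top is H3···H4 at 1.90 Å.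

`Cc1ccc(NC(C[S:11][c:16]2nn[c:15]([n:10]2-[c:12]2[c:14]3ccccc3cc[cH:13]2)C)=O)c(c1)Cl`, compound Q, turns about N10-C12, the bond from a triazole ring to a naphthalene ring system, whose remaining positions all carry hydrogen. From S11 the chain runs through a methylene and an amide to a benzene ring carrying chlorine and a methyl group. Of the four atoms beside the axis of compound Q, C16 bears a sulfur substituent, C15 bears a methyl group, C14 belongs to a fused ring and C13 bears a hydrogen. In the flat form of compound Q C16 lines up with C13, and C15 with C14. At the top the angle between the two ring planes of compound Q comes to 10°; it is about 80° at the outset and about 80° at the finish. On the edge where C16 of compound Q faces C13, the closest contact at the top is S11···H13 at 2.19 Å.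

`c1[cH:20][c:23]([c:18]2c(cccc2)c1)-[c:21]1[c:19](nnc[n:22]1)[S:17]CC(=O)N1CCc2ccccc2C1`, compound R, has carbon at both ends of its axis: C21-C23 links a triazine ring to a naphthalene ring system. From S17 a methylene leads to a carbonyl, whose nitrogen belongs to a tetrahydroisoquinoline ring system. Next to the axis of compound R, N22 is bare, C19 bears a sulfur substituent, C20 bears a hydrogen and C18 belongs to a fused ring. In the flat form of compound R C19 lines up with C20, and N22 with C18. The angle between the two ring planes of compound R reads 5° at the top, against about 70° at the outset and about 65° at the finish. Where C19 of compound R passes C20, S17···H20 closes to 2.21 Å at the top. The potential was built to copy ωB97M-V/def2-TZVPD.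

The same question now applies to all three axes. How do the barriers rank? The zero is the first minimum, in gas-phase electronic energy. The calculation gives a climb of 21.7 kcal/mol to the saddle point for compound P and a climb of 31.6 kcal/mol to the saddle point for compound Q. The third axis demands a climb of 11.4 kcal/mol to the saddle point for compound R. Each barrier comes from one starting conformer only. The step of compound P ends 2.8 kcal/mol above its start. One transition state was found for each molecule, and more may exist. End minus start of compound Q is 0.5 kcal/mol, too little to call one the lower. From the lowest barrier to the highest the order is compound R, compound P, compound Q. The end minus the start of compound R comes to 0.1 kcal/mol, and the two count as level. These molecules differ in more than the groups next to the axis.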